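Looking at `C=[CH:1]/[N:8]=[C:7](/C)[CH:6](C)[OH:3]`, the forecaster thought of a six-centre fragmentation in which one molecule falls apart into three. The forecaster pictured H3, O3, C6, C7, N8 and C1 as a closed cyclic array at the transition state. It reasoned that the hydroxyl group would give up its hydrogen and become a carbonyl, a change it judged very favourable. It thought that the imine carbon would need only slight reorganisation to become a nitrile carbon, and that the release of ethylene should cost nothing special. To the forecaster nothing in the groups would push the barrier up unduly. It argued, though, that six bonds would be reorganised at once, and that the oxygen-hydrogen bond would have to be largely broken before the carbon-hydrogen bond was well formed, so it expected a barrier that was not small either. The forecaster assumed a strongly energy-releasing step with a well set-up ring, and so it expected a central transition state. The hydrogen should then sit about equally distant from O3 and C1, and C1-N8 should be stretched beyond a normal single bond without being severed.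

Now what the drawn structures say, for my own reference. The whole step is `C=[CH:1]/[N:8]=[C:7](/C)[CH:6](C)[OH:3]>>C[CH:6]=[O:3].C[C:7]#[N:8].C=[CH2:1]`. C1-H3 forms. O3-H3 breaks, C6-C7 breaks and C1-N8 breaks. C6-O3 rises to a double bond and C7-N8 to a triple bond, and the products are `CC=O`, `CC#N` and `C=C`. The reacting atoms form a ring of six atoms at the transition state.

Geometry next. The calculation gives lengths of 1.17 Å for C1-H3 and 1.45 Å for O3-H3 and 1.87 Å for C6-C7 and 1.99 Å for C1-N8 at the transition state.

A note on definitions, to keep the following numbers readable: the bond orders are of Wiberg's kind, in the IAO basis and the charges are IAO charges, at B3LYP-D3(BJ)/def2-SVP on the data set's geometries. For the hydrogen transfer the calculation gives C1-H3 with a bond order of 0.67 at the transition state and O3-H3 with a bond order of 0.23. For the skeleton it gives C6-C7 with a bond order of 0.53 and C1-N8 with a bond order of 0.43. The remaining ring bonds show up as C6-O3 with a bond order of 1.40 and C7-N8 with a bond order of 2.29. On how far each has come: C1-H3 has made 69% of its change in bond order, and O3-H3 has made 72% of its change in bond order. For the skeleton: C6-C7 has made 44% of its change in bond order, and C1-N8 has made 62% of its change in bond order. On the hydrogen against the carbon-carbon bond: at the transition state, C1-H3 is further along than C6-C7. Over the whole ring, on average the four forming and breaking bonds stand at 62% of their change in bond order at the transition state.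

Energies now, with the convention noted once: what follows is electronic energy at B3LYP-D3/TZVP in the gas phase wherever nothing else is named, with each barrier counted from the reactant as the data set optimised it on its own. The RGD1 data set gives the energies, at B3LYP-D3/TZVP; ours, on the set's geometries, are the bond orders and charges, at B3LYP-D3(BJ)/def2-SVP; the set assigned the saddle point to this reaction with a trained classifier, and it reports no path followed from it at a DFT level. The calculation gives a 74.1 kcal/mol barrier in electronic energy at B3LYP-D3/TZVP in the gas phase (above the reactant as the data set optimised it on its own). Between the two sides it gives a reaction energy in electronic energy at B3LYP-D3/TZVP in the gas phase (between the molecules of the two sides, each as the data set optimised it on its own) that comes to 10.8 kcal/mol. That is uphill, so the forecaster's guess of a strongly energy-releasing step does not hold in electronic energy at this level. For the back reaction there is a reverse barrier in electronic energy at B3LYP-D3/TZVP in the gas phase (above the separate products, each as the data set optimised it on its own) that comes to 63.3 kcal/mol.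

Verdicts, item by item. On the barrier: the blind forecast of 36.0 kcal/mol for the barrier in electronic energy at B3LYP-D3/TZVP in the gas phase (above the reactant as the data set optimised it on its own) came out 38.1 kcal/mol too low. On the position of the transition state: the blind forecast that the transition state would be central does not hold: the transition state is late. On the new bond to hydrogen: the blind forecast of 1.45 Å for C1-H3 at the transition state came out 0.28 Å too long. On the bond between the vinyl carbon and nitrogen: the forecast of 1.95 Å for C1-N8 came out 0.04 Å too short, which counts as a hit.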